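Groups at the reacting atoms, straight from the drawing: `COC(=O)[N-:9][N+:3](C)=[CH2:6].c1cc([C:4]#[CH:5])ccn1>>COC(=O)[N:9]1[N:3](C)[CH2:6][C:4](c2ccncc2)=[CH:5]1`. The step drawn here, read from left to right, is a 1,3-dipolar cycloaddition of an azomethine imine to an alkyne.

In the first molecule, N9 carries the negative formal charge and a methoxycarbonyl group, an ester group bonded through its carbonyl carbon. Its neighbour N3 carries the positive formal charge and a methyl group, and is double-bonded to C6, a methylene end with two hydrogens. The second molecule is pyridine with an ethynyl group on the ring carbon opposite the ring nitrogen. C4 is the alkyne carbon bonded to that ring carbon, and C5 is the terminal alkyne carbon, with one hydrogen.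

Two bonds form. C6-C4 joins the methylene end to the alkyne carbon that bears the pyridine ring, and N9-C5 joins the ester-bearing nitrogen to the terminal alkyne carbon. C6-N3 drops to a single bond, and C4-C5 drops from a triple to a double bond. The product is a neutral five-membered ring, with N9, N3, C6, C4 and C5 in that order round it. The two formal charges are absent from it.

Each barrier stands above the separated molecules; nothing was optimised in a solvent model: the gas-phase geometries are kept, and the energy in such a model is computed on them as they are; all barriers rest on electronic energies from B3LYP-D3(BJ)/def2-SVP. In the gas phase this step's barrier is 4.5 kcal/mol; in a conductor-like polarizable continuum model of toluene it is 6.2 kcal/mol; the shift with the change of medium is +1.7 kcal/mol. Taking the 187 counted steps of the class together, the same change of medium shifts the barrier by +1.7 kcal/mol in the median, and by +1.0 kcal/mol to +3.0 kcal/mol in eight of ten; this step, itself counted, lies within that span. Should a further step of the class come up, to get the barrier in the conductor-like model of toluene, add 1.7 kcal/mol to the one in the gas phase, the margin being 1.3 kcal/mol, the farthest that the span runs from its median; the margin is on the shift alone, not on how true the continuum model is; more than half of the median shift is margin here (1.3 kcal/mol of 1.7 kcal/mol): the direction carries to a further step, the size much less so. For the step at hand, 4.5 kcal/mol plus 1.7 kcal/mol gives 6.2 kcal/mol, the very value computed in the conductor-like model of toluene, to the tenth; had nothing been added, 1.7 kcal/mol would lie between the two.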